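Two bonds to track in `CC(=O)[N:3]=[S@:2](c1ccccc1)[CH2:1][C:9](Cl)=[CH2:4]>>CC(=O)[N:3]([CH2:4][C:9](Cl)=[CH2:1])[S:2]c1ccccc1`: C4-N3 forms and C1-S2 breaks. As drawn, from left to right, this step is a [2,3] rearrangement of an allyl sulfilimine to an N-allyl sulfenamide. Reading the left side atom by atom: N3 carries the acetyl group and is doubly bonded to S2. S2 also holds the phenyl ring and the methylene carbon C1. C1 is joined to C9, which bears the chlorine, and C9 is doubly bonded to the terminal methylene carbon C4. On the right side N3 has three single bonds, to the acetyl carbon, to S2 and to C4, and S2 is left with N3 and the phenyl ring. So the nitrogen ends up on the carbon at the other end of the three-carbon unit from the one that S2 lets go. C9-C1 rises to a double bond and C4-C9 drops to a single bond. The chlorine stays on C9, the acetyl group stays on N3 and the phenyl ring stays on S2. Two things to settle along the path: where the transition state lies, and how the changes at C4-N3 and C1-S2 are timed.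

For these notes, read every energy as electronic energy at B3LYP-D3(BJ)/def2-SVP in the gas phase unless the sentence names something else, and every barrier as measured from the minimum at the reactant end of the path. Likewise, by bond order is meant the Wiberg bond order in the IAO basis, by charge the IAO charge.

The pairs to watch are C4 with N3 and C1 with S2: once 25% of the stretch of the path in which the bonds change lies behind, the electronic energy at B3LYP-D3(BJ)/def2-SVP in the gas phase has come to 8.6 kcal/mol above the minimum at the reactant end of the path; C4-N3 measures 2.71 Å (bond order 0.07), C1-S2 measures 2.06 Å (0.67). Where does the transition state lie? The transition state comes at 50% of the stretch of the path in which the bonds change. How much of the change in bond order is done there? The two forming and breaking bonds have made 37% of their change in bond order at the transition state, on average: by that measure (under 40% early, over 60% late) it is early; where it lies on the way, in per cent of the stretch, is another measure. How high does the path go? The calculation gives a barrier of 11.3 kcal/mol at B3LYP-D3(BJ)/def2-SVP in the gas phase, in electronic energy, above the minimum at the reactant end of the path. Beside it stands a barrier of 20.9 kcal/mol at ωB97M-V/def2-TZVP//B3LYP-D3(BJ)/def2-SVP in the gas phase, in electronic energy, above the minimum at the reactant end of the path.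

Do C4-N3 and C1-S2 change together, or one after the other? Along the path C4-N3 lags behind C1-S2. Taking each bond on its own, C1-S2 reaches half of its change at 50% of the stretch of the path in which the bonds change, while C4-N3 reaches half of its change at 70% of that stretch.

The same two pairs, C4 with N3 and C1 with S2: once 74% of the stretch of the path in which the bonds change lies behind, the electronic energy at B3LYP-D3(BJ)/def2-SVP in the gas phase has come to 6.1 kcal/mol above the minimum at the reactant end of the path; C4-N3 measures 1.96 Å (bond order 0.58), C1-S2 measures 2.63 Å (0.17). From the point at 74% of that stretch the energy has 33.6 kcal/mol yet to fall to the minimum at the product end of the path. The step comes with a -27.5 kcal/mol reaction energy at B3LYP-D3(BJ)/def2-SVP in the gas phase, in electronic energy, between the minima at the two ends of the path. Oxidised sulfur needs a larger basis than def2-SVP. B3LYP-D3(BJ)/def2-SVP puts this step's reaction energy too low: on the same geometries ωB97M-V/def2-TZVP gives -20.7 kcal/mol.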